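What sits on the reacting atoms in `CS(=O)(=O)[N:4]=[N+:1]=[N-:8].c1ccc([C:6]#[CH:5])nc1>>CS(=O)(=O)[n:4]1[n:1][n:8][c:6](-c2ccccn2)[cH:5]1`? N4 carries the sulfonyl group, C6 carries the pyridine ring, C5 carries a lone hydrogen, and N8 is the bare end of the azide. The step drawn here, read from left to right, is a 1,3-dipolar cycloaddition of an azide to an alkyne. Two bonds form, N4-C5 and N8-C6, and a new ring of five atoms closes.

What should that closure be worth? The forecaster expected a strongly exothermic step. It reasoned that two new sigma bonds and the stabilised new ring would more than repay the lost carbon-carbon and nitrogen-nitrogen pi bonds. And what should it cost to get there? The forecaster reasoned that the sulfonyl group would make the azide a better acceptor. It judged the pyridyl group mildly withdrawing too, so that the electronic pairing would be less than ideal. It thought the arrangement as drawn the easier one, with N4 next to the unsubstituted C5. The forecaster expected a barrier slightly below that of a plain alkyl azide.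

Before any energy can be quoted, its terms need fixing: unless the sentence names something else, read every energy as electronic energy at ωB97M-V/def2-TZVP on geometries from B3LYP-D3(BJ)/def2-SVP in the gas phase and every barrier as measured from the separated molecules. The saddle point then stands at a barrier of 20.0 kcal/mol in electronic energy above the separated molecules at ωB97M-V/def2-TZVP//B3LYP-D3(BJ)/def2-SVP in the gas phase. The blind forecast of 21.0 kcal/mol for the barrier in electronic energy above the separated molecules at ωB97M-V/def2-TZVP//B3LYP-D3(BJ)/def2-SVP in the gas phase came out 1.0 kcal/mol too high, which counts as a hit.

Is that the only number one might quote for this saddle point? With the zero-point term comes a barrier of 20.5 kcal/mol in electronic energy with zero-point energy above the separated molecules at ωB97M-V/def2-TZVP//B3LYP-D3(BJ)/def2-SVP in the gas phase. Enthalpy brings a barrier of 20.3 kcal/mol in enthalpy above the separated molecules at ωB97M-V/def2-TZVP//B3LYP-D3(BJ)/def2-SVP in the gas phase. The free energy of activation is the difference in free energy between the saddle point and the starting molecules at a chosen temperature and standard state. Free energy enters with a barrier of 32.7 kcal/mol in free energy (harmonic, 1 atm) above the separated molecules at ωB97M-V/def2-TZVP//B3LYP-D3(BJ)/def2-SVP in the gas phase. What does the treatment of the low modes do to it? The calculation arrives at a barrier of 34.0 kcal/mol in free energy (low modes after Grimme, 1 atm) above the separated molecules at ωB97M-V/def2-TZVP//B3LYP-D3(BJ)/def2-SVP in the gas phase. And the standard state? The two treatments yield a barrier of 30.8 kcal/mol in free energy (harmonic, 1 M) above the separated molecules at ωB97M-V/def2-TZVP//B3LYP-D3(BJ)/def2-SVP in the gas phase and a barrier of 32.1 kcal/mol in free energy (low modes after Grimme, 1 M) above the separated molecules at ωB97M-V/def2-TZVP//B3LYP-D3(BJ)/def2-SVP in the gas phase.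

How much hangs on the choice of method? One set of structures, the saddle point and the minima on both sides as optimised at B3LYP-D3(BJ)/def2-SVP, gives a barrier in electronic energy above the separated molecules in the gas phase of 14.7 kcal/mol at B3LYP-D3(BJ)/def2-SVP, 22.6 kcal/mol at M06-2X/def2-TZVP, 17.2 kcal/mol at PBE0-D3(BJ)/def2-TZVP, 18.9 kcal/mol at ωB97X-D/def2-SVP and 20.0 kcal/mol at ωB97M-V/def2-TZVP. Each of the others can now be set beside the level that made the geometries. Set against B3LYP-D3(BJ)/def2-SVP, PBE0-D3(BJ)/def2-TZVP//B3LYP-D3(BJ)/def2-SVP raises the barrier, counted from the separated molecules, by 2.5 kcal/mol; both barriers are in electronic energy in the gas phase. Set against B3LYP-D3(BJ)/def2-SVP, ωB97X-D/def2-SVP//B3LYP-D3(BJ)/def2-SVP raises the barrier, counted from the separated molecules, by 4.2 kcal/mol; both barriers are in electronic energy in the gas phase. Set against B3LYP-D3(BJ)/def2-SVP, M06-2X/def2-TZVP//B3LYP-D3(BJ)/def2-SVP raises the barrier, counted from the separated molecules, by 7.9 kcal/mol; both barriers are in electronic energy in the gas phase.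

What remains to ask about a surrounding continuum? Going from the gas phase to the SMD (solvation model based on density) continuum model of toluene at B3LYP-D3(BJ)/def2-SVP, in electronic energy, moves the barrier, counted from the separated molecules, by 0.1 kcal/mol: the two values count as about the same. Going from the gas phase to a conductor-like polarizable continuum model of toluene at B3LYP-D3(BJ)/def2-SVP, in electronic energy, raises the barrier, counted from the separated molecules, by 1.6 kcal/mol. Going from the gas phase to the SMD (solvation model based on density) continuum model of acetonitrile at B3LYP-D3(BJ)/def2-SVP, in electronic energy, raises the barrier, counted from the separated molecules, by 1.4 kcal/mol. Going from the gas phase to a conductor-like polarizable continuum model of acetonitrile at B3LYP-D3(BJ)/def2-SVP, in electronic energy, raises the barrier, counted from the separated molecules, by 2.9 kcal/mol.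

Where does the step lead? The path closes with a -57.0 kcal/mol reaction energy in electronic energy between the minima at the two ends of the path at B3LYP-D3(BJ)/def2-SVP in the gas phase. It also carries a -58.5 kcal/mol reaction energy in electronic energy between the minima at the two ends of the path at ωB97M-V/def2-TZVP//B3LYP-D3(BJ)/def2-SVP in the gas phase. The separate molecules give a -70.9 kcal/mol reaction energy in electronic energy between the separate, relaxed molecules of the two sides at ωB97M-V/def2-TZVP//B3LYP-D3(BJ)/def2-SVP in the gas phase. The blind forecast of -52.0 kcal/mol for the reaction energy in electronic energy between the separate, relaxed molecules of the two sides at ωB97M-V/def2-TZVP//B3LYP-D3(BJ)/def2-SVP in the gas phase came out 18.9 kcal/mol too high.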